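`C[Se@:7](=[O:4])[C:3]1(C(=O)C(F)(F)F)CC[CH2:6]1`

A: Start at C3 in the four-membered ring. It carries two groups: a selenium atom, Se7, with a methyl group and O4 on it, and a carbonyl group that ends in a trifluoromethyl group. Beside it in the ring stands C6, a ring carbon with H6 on it.

B: And what is drawn to happen to those atoms?

A: The step is drawn as `C[Se@:7](=[O:4])[C:3]1(C(=O)C(F)(F)F)CC[CH2:6]1>>C[Se:7][OH:4].O=C(C(F)(F)F)[C:3]1=[CH:6]CC1`. The step drawn here, read from left to right, is a selenoxide syn elimination.

B: Which bonds change?

A: H6-O4 forms. H6-C6 breaks, and C3-Se7 breaks too. C6-C3 rises to a double bond, and Se7-O4 drops to a single bond. Selenium leaves with its methyl group, O4 and H6, and the ketone stays on a four-membered ring that now holds the double bond.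

B: Where was the saddle point found, and what shape does it have?

A: The saddle point and the minima on both sides were optimised at B3LYP-D3(BJ)/def2-SVP. At the saddle point, H6, O4, Se7, C3 and C6 form a ring of five atoms.

B: How high does it stand? And how far does that number differ from level to level?

A: For the energies, unless something else is named, barriers are counted from the reactant at its lowest located minimum and given in electronic energy, in the gas phase, at B3LYP-D3(BJ)/def2-SVP. The calculation finds a barrier that comes to 15.1 kcal/mol in electronic energy above the reactant at its lowest located minimum at B3LYP-D3(BJ)/def2-SVP in the gas phase. For the whole step there is a reaction energy that comes to 6.5 kcal/mol in electronic energy between the separate, relaxed molecules of the two sides at B3LYP-D3(BJ)/def2-SVP in the gas phase.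

B: What happens with the dispersion term taken off?

A: Then the step has a barrier that comes to 14.2 kcal/mol in electronic energy above the reactant at its lowest located minimum at B3LYP/def2-SVP//B3LYP-D3(BJ)/def2-SVP in the gas phase. Its two sides are separated by a reaction energy that comes to -3.5 kcal/mol in electronic energy between the separate, relaxed molecules of the two sides at B3LYP/def2-SVP//B3LYP-D3(BJ)/def2-SVP in the gas phase. At B3LYP-D3(BJ)/def2-SVP, in electronic energy, the D3(BJ) dispersion term moves the barrier, counted from the reactant at its lowest located minimum, by 0.9 kcal/mol: the two values count as about the same.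

B: What of ωB97X-D/def2-SVP, as a single point on those structures?

A: Here the saddle point comes with a barrier that comes to 21.8 kcal/mol in electronic energy above the reactant at its lowest located minimum at ωB97X-D/def2-SVP//B3LYP-D3(BJ)/def2-SVP in the gas phase. The two sides show a reaction energy that comes to 4.9 kcal/mol in electronic energy between the separate, relaxed molecules of the two sides at ωB97X-D/def2-SVP//B3LYP-D3(BJ)/def2-SVP in the gas phase. With B3LYP-D3(BJ)/def2-SVP as the reference, ωB97X-D/def2-SVP//B3LYP-D3(BJ)/def2-SVP gives a barrier, counted from the reactant at its lowest located minimum, that is 6.7 kcal/mol higher, in electronic energy in the gas phase.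

B: And M06-2X/6-31G(d)?

A: That single point yields a barrier that comes to 23.7 kcal/mol in electronic energy above the reactant at its lowest located minimum at M06-2X/6-31G(d)//B3LYP-D3(BJ)/def2-SVP in the gas phase. For the step as a whole it yields a reaction energy that comes to 5.2 kcal/mol in electronic energy between the separate, relaxed molecules of the two sides at M06-2X/6-31G(d)//B3LYP-D3(BJ)/def2-SVP in the gas phase. With B3LYP-D3(BJ)/def2-SVP as the reference, M06-2X/6-31G(d)//B3LYP-D3(BJ)/def2-SVP gives a barrier, counted from the reactant at its lowest located minimum, that is 8.6 kcal/mol higher, in electronic energy in the gas phase.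

B: That leaves ωB97M-V/def2-TZVP. What does it give?

A: The saddle point there has a barrier that comes to 24.9 kcal/mol in electronic energy above the reactant at its lowest located minimum at ωB97M-V/def2-TZVP//B3LYP-D3(BJ)/def2-SVP in the gas phase. Across the step stands a reaction energy that comes to 4.4 kcal/mol in electronic energy between the separate, relaxed molecules of the two sides at ωB97M-V/def2-TZVP//B3LYP-D3(BJ)/def2-SVP in the gas phase. With B3LYP-D3(BJ)/def2-SVP as the reference, ωB97M-V/def2-TZVP//B3LYP-D3(BJ)/def2-SVP gives a barrier, counted from the reactant at its lowest located minimum, that is 9.8 kcal/mol higher, in electronic energy in the gas phase.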